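In `CC(C)/[CH:7]=[S+:9]/[O-:2].C[C:1](C)=[CH:6]C=O>>CC(C)[C@@H:7]1[S:9][O:2][C@@H:6](C=O)[C:1]1(C)C`, C7-C1 forms, O2-C6 forms, C7-S9 drops to a single bond and C1-C6 drops to a single bond.

The step drawn here, read from left to right, is a 1,3-dipolar cycloaddition of a sulfine (a thiocarbonyl oxide) to an alkene. This sulfine has two forms, and this step starts from the one with the larger group on carbon across from the oxygen; its barrier and reaction energy count from that form alone.

What does the sulfine bring? In `CC(C)/[CH:7]=[S+:9]/[O-:2]`, C7 carries a hydrogen and an isopropyl group and is doubly bonded to S9. S9 has a formal positive charge and bears O2, which has a formal negative charge.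

What does the alkene bring? The molecule `C[C:1](C)=[CH:6]C=O` is an unsaturated aldehyde. Its double bond joins C1, which carries two methyl groups, to C6, which carries a hydrogen and the formyl group.

What is new in the product? The molecule `CC(C)[C@@H:7]1[S:9][O:2][C@@H:6](C=O)[C:1]1(C)C` contains a five-membered ring of C7, S9, O2, C6 and C1. C7 now bears the isopropyl group, a hydrogen, S9 and C1. C6 bears the formyl group, a hydrogen, O2 and C1. S9 has two single bonds, one to C7 and one to O2, and neither S9 nor O2 carries a formal charge.

Both barriers count from the separated molecules, at B3LYP-D3(BJ)/def2-SVP in the gas phase, with geometries and harmonic frequencies of that level; in this class two molecules meet at the saddle point. Vibrations keep half a quantum each even at absolute zero: the zero-point energy; its change on the way to the saddle point goes into the barrier. For this step the calculation gives 10.7 kcal/mol in electronic energy and 12.4 kcal/mol with zero-point energy: its correction is +1.7 kcal/mol. Counted over 491 of the class's steps, the correction has a median of +1.5 kcal/mol; the middle four fifths reach from +1.3 kcal/mol to +1.8 kcal/mol; the step told here lies inside that range. For a further step of the class: its electronic barrier plus 1.5 kcal/mol, margin 0.3 kcal/mol: enough in at least four of five counted steps. For this step the sum is 12.2 kcal/mol, the computed barrier 12.4 kcal/mol: a gap of 0.2 kcal/mol, inside the margin. A basis as small as def2-SVP describes oxidised sulfur poorly. With the geometries unchanged, a better level, ωB97M-V/def2-TZVP, gives this step an electronic barrier of 22.5 kcal/mol.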